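`Cl/[CH:4]=[CH:6]/[CH:8]=[CH2:9].O=C[CH:5]=[CH2:1]`

Six carbon atoms, C1, C5, C9, C8, C6 and C4, make up the ring of reacting atoms at the saddle point of this cycloaddition. The diene `Cl/[CH:4]=[CH:6]/[CH:8]=[CH2:9]` carries a chlorine atom on C4 and ends in the methylene carbon C9. Its partner `O=C[CH:5]=[CH2:1]` bears an aldehyde group on C5 and has C1 as its methylene end. In the reaction as drawn, `Cl/[CH:4]=[CH:6]/[CH:8]=[CH2:9].O=C[CH:5]=[CH2:1]>>O=C[C@H:5]1[CH2:9][CH:8]=[CH:6][C@H:4](Cl)[CH2:1]1`, the two molecules are joined at both ends: C9-C5 forms and C4-C1 forms. Within the diene, C9-C8 drops to a single bond and C6-C4 drops to a single bond, while C8-C6 rises to a double bond. In the other partner, C5-C1 drops to a single bond. The product `O=C[C@H]1CC=C[C@H](Cl)C1` is a cyclohexene in which chlorine and the aldehyde group sit on two stereocentres. The saddle point that was located has the exo shape, with the diene s-cis, and its geometry was optimised at B3LYP-D3(BJ)/def2-SVP.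

How high is the barrier, and how does its value depend on the level at which the energy is evaluated? On the convention: energies are given in electronic energy at B3LYP-D3(BJ)/def2-SVP in the gas phase, unless something else is named, and a barrier is counted from the separated molecules. The geometry's own level yields a barrier of 11.2 kcal/mol in electronic energy above the separated molecules at B3LYP-D3(BJ)/def2-SVP in the gas phase. A single-point evaluation yields a barrier of 9.3 kcal/mol in electronic energy above the separated molecules at PBE0-D3(BJ)/def2-SVP//B3LYP-D3(BJ)/def2-SVP in the gas phase. Next in the series stands a barrier of 15.1 kcal/mol in electronic energy above the separated molecules at M06-2X/6-311+G(d,p)//B3LYP-D3(BJ)/def2-SVP in the gas phase. A further evaluation returns a barrier of 17.1 kcal/mol in electronic energy above the separated molecules at M06-2X/def2-TZVP//B3LYP-D3(BJ)/def2-SVP in the gas phase. The series closes with a barrier of 18.2 kcal/mol in electronic energy above the separated molecules at ωB97M-V/def2-TZVP//B3LYP-D3(BJ)/def2-SVP in the gas phase.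

What does the same series give for the reaction energy? The starting value is a -46.5 kcal/mol reaction energy in electronic energy between the separate, relaxed molecules of the two sides at B3LYP-D3(BJ)/def2-SVP in the gas phase. It is accompanied by a -56.4 kcal/mol reaction energy in electronic energy between the separate, relaxed molecules of the two sides at PBE0-D3(BJ)/def2-SVP//B3LYP-D3(BJ)/def2-SVP in the gas phase. Then come a -48.2 kcal/mol reaction energy in electronic energy between the separate, relaxed molecules of the two sides at M06-2X/6-311+G(d,p)//B3LYP-D3(BJ)/def2-SVP in the gas phase and a -45.1 kcal/mol reaction energy in electronic energy between the separate, relaxed molecules of the two sides at M06-2X/def2-TZVP//B3LYP-D3(BJ)/def2-SVP in the gas phase. The remaining entry is a -47.1 kcal/mol reaction energy in electronic energy between the separate, relaxed molecules of the two sides at ωB97M-V/def2-TZVP//B3LYP-D3(BJ)/def2-SVP in the gas phase.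

What remains are the shifts of the barrier against the geometry's own level, in the same order. In electronic energy in the gas phase, the change from B3LYP-D3(BJ)/def2-SVP to PBE0-D3(BJ)/def2-SVP//B3LYP-D3(BJ)/def2-SVP lowers the barrier, counted from the separated molecules, by 1.9 kcal/mol. In electronic energy in the gas phase, the change from B3LYP-D3(BJ)/def2-SVP to M06-2X/6-311+G(d,p)//B3LYP-D3(BJ)/def2-SVP raises the barrier, counted from the separated molecules, by 3.9 kcal/mol. In electronic energy in the gas phase, the change from B3LYP-D3(BJ)/def2-SVP to M06-2X/def2-TZVP//B3LYP-D3(BJ)/def2-SVP raises the barrier, counted from the separated molecules, by 5.9 kcal/mol. In electronic energy in the gas phase, the change from B3LYP-D3(BJ)/def2-SVP to ωB97M-V/def2-TZVP//B3LYP-D3(BJ)/def2-SVP raises the barrier, counted from the separated molecules, by 7.0 kcal/mol.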